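A benzene ring is joined by a single bond to a fused pair of rings, a lactam ring sharing an edge with a second benzene ring: `[cH:4]1c(Cl)c(c[c:2]([c:10]1-[c:7]1[c:6]2[cH:1]cc(S(=O)(=O)Nc3ccon3)cc2cc([nH:3]1)=O)[O:9]C)-c1cc(ccc1)F`. On the lone benzene ring, a chlorine atom sits on the carbon bonded to C4, and a fluorophenyl ring sits on the next carbon along. The fused benzene ring carries a sulfonamide, whose nitrogen bears an isoxazole ring. The motion is a rotation around the bond that joins two aromatic rings, through the plane. Of the four atoms beside the axis, C4 bears a hydrogen, C2 bears a methoxy group, N3 bears a hydrogen and C6 belongs to a fused ring. O9 is the methoxy oxygen, and H1 sits on the carbon bonded to C6.

The drawing leaves several matters open. How far from the plane do the rings stand in each minimum? Do they reach a fully flat geometry at the top of the path, or do they stay out of plane? Which edge carries the tightest contact, the one with the methoxy group or the one with the ring hydrogens? Does the bond C10-C7 stretch on the way, and does the angle at C7 give? How much energy does the passage cost, and do the two forms differ?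

The neural network potential OrbMol v2 yielded the energies and structures. In the flat form C2 lines up with N3, and C4 with C6. A second flat form, C2 beside C6, was left out. The angle between the two ring planes is about 55° in the form it leaves, 8° in the transition structure and about 60° in the form it reaches, and the torsion angle C2-C10-C7-C6 is 170° at the transition state. On the edge where C2 faces N3, the closest contact at the transition state is O9···H3 at 1.70 Å, and on the edge where C4 faces C6, the closest contact at the saddle point is H4···H1 at 1.57 Å. C10-C7 goes from 1.48 Å through 1.51 Å in the transition structure to 1.48 Å, and the angle C10-C7-N3 runs from 117° through 114° at the saddle point to 117°. The potential approximates ωB97M-V in def2-TZVPD. The energies of the path complete the account. Barriers count from the first minimum, as gas-phase electronic energy, where nothing else is named. The passage carries a barrier of 13.2 kcal/mol in electronic energy and a free energy barrier of 14.0 kcal/mol at 298 K (low modes after Grimme). A single initial conformer underlies the barrier. End minus start is 0.1 kcal/mol in electronic energy, too little to call one the lower, and in free energy at 298 K the end lies at 0.3 kcal/mol against the start.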